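I start at the reactant end, with the two molecules as drawn and every old bond in place. The step as a whole reads `C[C:1]#[N+:9][N-:7]c1ccccc1.CC(=O)O[CH:4]=[CH2:8]>>CC(=O)O[C@@H:4]1[N:7](c2ccccc2)[N:9]=[C:1](C)[CH2:8]1`. The step drawn here, read from left to right, is a 1,3-dipolar cycloaddition of a nitrile imine to an alkene.

I take the left molecule. In `C[C:1]#[N+:9][N-:7]c1ccccc1`, C1 carries a methyl group and sits on a triple bond to N9. N9 holds the formal plus charge and is joined to N7. N7 holds the formal minus charge and carries the phenyl ring. C1 and N7 are the two ends of that three-atom chain.

Now the other molecule. In `CC(=O)O[CH:4]=[CH2:8]`, C4 and C8 share a double bond. C4 carries the acetoxy group through its oxygen. C8 is a methylene end. These two carbons are the ends of the alkene.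

I read the right side next. In `CC(=O)O[C@@H:4]1[N:7](c2ccccc2)[N:9]=[C:1](C)[CH2:8]1`, the ring holds five atoms: C4, N7, N9, C1 and C8. The phenyl ring stays on N7, the methyl group stays on C1, and the acetoxy group stays on C4. Both formal charges are gone from the drawing. I pair the ends as the drawn ring demands: C1 with C8, N7 with C4. So two bonds form, C1-C8 and N7-C4. C8-C4 drops to a single bond. C1-N9 is drawn triple on the left and double on the right.

That settles the bookkeeping, and I turn to the numbers. For the energies, unless something else is named, barriers are counted from the complex of the two partners and given in electronic energy, in the gas phase, at B3LYP-D3(BJ)/def2-SVP. For the bonds, by bond order is meant the Wiberg bond order in the IAO basis.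

How high is the climb? The calculation gives an 8.8 kcal/mol barrier above the complex of the two partners, in electronic energy at B3LYP-D3(BJ)/def2-SVP in the gas phase. Beside it stands an 11.4 kcal/mol barrier above the complex of the two partners, in electronic energy at ωB97M-V/def2-TZVP//B3LYP-D3(BJ)/def2-SVP in the gas phase.

Where does the transition state lie? The transition state lies at 24% of the stretch of the path in which the bonds change. Early or late is judged here by the bond orders: on average the two forming bonds have come 21% of their way at the transition state (early under 40%, late over 60%), which makes it early; the place on the way, in per cent of the stretch, is a second measure.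

I write that down and go on along the path. My eye goes to C8 and C1, then to C4 and N7. 50% of the way along the stretch of the path in which the bonds change, the electronic energy at B3LYP-D3(BJ)/def2-SVP in the gas phase lies 2.7 kcal/mol below the complex of the two partners; C1-C8 measures 1.87 Å (bond order 0.71), N7-C4 measures 2.30 Å (0.42).

Do C1-C8 and N7-C4 change together or one after the other? Along the path C1-C8 changes before N7-C4. C1-C8 reaches half of its change at 38% of the stretch of the path in which the bonds change, and N7-C4 reaches half of its change at 59% of that stretch. Along the path the bonds change in one stage.

I return to C1-C8 and N7-C4, the two new bonds of the ring. 100% of the way along the stretch of the path in which the bonds change, the electronic energy at B3LYP-D3(BJ)/def2-SVP in the gas phase lies 46.7 kcal/mol below the complex of the two partners; C1-C8 measures 1.51 Å (bond order 0.99), N7-C4 measures 1.58 Å (0.90). The path goes on beyond the point at 100% of that stretch: the energy there is still 10.9 kcal/mol above the minimum at the product end of the path. The calculation puts the step at a -57.6 kcal/mol reaction energy between the minima at the two ends of the path, in electronic energy at B3LYP-D3(BJ)/def2-SVP in the gas phase.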